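`c1ccc([N+:4](=[CH2:7])[O-:6])cc1.CO[C:5]#[C:8]C`

Look at what sits on the reacting atoms. On the nitrone, N4 carries a phenyl ring, a formal plus charge, the oxygen O6 with its formal minus charge, and the methylene end C7. On the alkyne, C5 bears a methoxy group and C8 a methyl group. Here is the reaction as drawn: `c1ccc([N+:4](=[CH2:7])[O-:6])cc1.CO[C:5]#[C:8]C>>CO[C:5]1=[C:8](C)[CH2:7][N:4](c2ccccc2)[O:6]1`.

As drawn, from left to right, this step is a 1,3-dipolar cycloaddition of a nitrone to an alkyne.

Which bonds must change? C7-C8 forms and O6-C5 forms. C7-N4 drops to a single bond, and the triple bond C8-C5 ends as a double bond. The product holds a ring of five atoms: O6, C5, C8, C7 and N4.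

What would you expect from the structures alone? The forecaster reasoned that the methoxy group on C5 would push electron density onto C8. It reasoned that C7 would be the electrophilic end of the nitrone, so the pairing of C7 with C8 should be electronically matched. That match should lower the barrier against an unactivated alkyne. The triple bond should still have to distort, and the nitrone should lose some conjugation with its phenyl ring as it bends. The forecaster judged that these effects would pull against each other. For the reaction energy, the forecaster reasoned that two pi bonds would give way to two new sigma bonds. It expected the lost nitrone and aryl conjugation to take a little back.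

Now turn to the calculation. The setting, unless another is named: electronic energy, ωB97M-V/def2-TZVP//B3LYP-D3(BJ)/def2-SVP, the gas phase, with a barrier measured from the separated molecules.

So how high is the climb? The calculation finds a 9.8 kcal/mol barrier at ωB97M-V/def2-TZVP//B3LYP-D3(BJ)/def2-SVP in the gas phase, in electronic energy, above the separated molecules. The blind forecast of 16.0 kcal/mol for the barrier in electronic energy above the separated molecules at ωB97M-V/def2-TZVP//B3LYP-D3(BJ)/def2-SVP in the gas phase lies 6.2 kcal/mol over the calculated value.

You can now walk through the other kinds of energy for the same saddle point. Next comes a 10.9 kcal/mol barrier at ωB97M-V/def2-TZVP//B3LYP-D3(BJ)/def2-SVP in the gas phase, in electronic energy with zero-point energy, above the separated molecules. What about enthalpy? The step shows a 10.5 kcal/mol barrier at ωB97M-V/def2-TZVP//B3LYP-D3(BJ)/def2-SVP in the gas phase, in enthalpy, above the separated molecules.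

And free energy? Going from electronic energy to free energy (harmonic, 1 atm) at B3LYP-D3(BJ)/def2-SVP in the gas phase raises the barrier, counted from the separated molecules, by 14.2 kcal/mol. The barrier itself stands as a 24.0 kcal/mol barrier at ωB97M-V/def2-TZVP//B3LYP-D3(BJ)/def2-SVP in the gas phase, in free energy (harmonic, 1 atm), above the separated molecules.

The treatment of low modes after Grimme gives each vibration an entropy between that of a harmonic oscillator and that of a free rotor, closer to the rotor the softer the vibration, and it leaves zero-point energy and enthalpy harmonic. With it you get a 24.6 kcal/mol barrier at ωB97M-V/def2-TZVP//B3LYP-D3(BJ)/def2-SVP in the gas phase, in free energy (low modes after Grimme, 1 atm), above the separated molecules.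

Now the standard state. The harmonic treatment gives a 22.1 kcal/mol barrier at ωB97M-V/def2-TZVP//B3LYP-D3(BJ)/def2-SVP in the gas phase, in free energy (harmonic, 1 M), above the separated molecules. The treatment of low modes gives a 22.7 kcal/mol barrier at ωB97M-V/def2-TZVP//B3LYP-D3(BJ)/def2-SVP in the gas phase, in free energy (low modes after Grimme, 1 M), above the separated molecules.

Where does the step lead? The path has a -55.1 kcal/mol reaction energy at ωB97M-V/def2-TZVP//B3LYP-D3(BJ)/def2-SVP in the gas phase, in electronic energy, between the minima at the two ends of the path. The calculation also gives a -52.4 kcal/mol reaction energy at B3LYP-D3(BJ)/def2-SVP in the gas phase, in electronic energy, between the minima at the two ends of the path. The step has a -62.9 kcal/mol reaction energy at ωB97M-V/def2-TZVP//B3LYP-D3(BJ)/def2-SVP in the gas phase, in electronic energy, between the separate, relaxed molecules of the two sides. The blind forecast of -44.0 kcal/mol for the reaction energy in electronic energy between the separate, relaxed molecules of the two sides at ωB97M-V/def2-TZVP//B3LYP-D3(BJ)/def2-SVP in the gas phase lies 18.9 kcal/mol over the calculated value.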